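Notes to self, groups on the reacting atoms, read straight off the drawing `CCC(=O)c1cc[c:9]([O:7]/[C:5](C(F)(F)F)=[N:2]/C)cc1>>CCC(=O)c1cc[c:9]([N:2](C)[C:5](C(F)(F)F)=[O:7])cc1`: O7 carries an aryl ring through C9, C5 carries a trifluoromethyl group, and N2 carries a methyl group. The step drawn here, read from left to right, is a Chapman rearrangement.

The left-hand molecule `CCC(=O)c1cc[c:9]([O:7]/[C:5](=[N:2]/C)C(F)(F)F)cc1` is an aryl imidate. C5 has a single bond to O7 and a double bond to N2, and N2 stands two bonds away from O7 with C5 between them. N2 has no bond to the ring on this side. The ring is a benzene ring with two substituents: C9 bears O7, and the ring carbon para to C9 bears a propanoyl group, a ketone with its carbonyl carbon attached straight to the ring and an ethyl group on the far side of that carbonyl. The right-hand molecule `CCC(=O)c1cc[c:9]([N:2](C)[C:5](=[O:7])C(F)(F)F)cc1` is an amide. Its nitrogen N2 has three neighbours, namely C9, C5 and the methyl carbon, and O7 is a carbonyl oxygen with C5 as its sole partner. The two molecules are isomers, and neither carries a formal charge on any atom. Between them, C9-N2 forms and C9-O7 breaks. O7-C5 rises to a double bond. C5-N2 drops to a single bond.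

The geometries are those optimised in the gas phase, and a solvent model enters by single-point energies on them; all barriers rest on electronic energies from B3LYP-D3(BJ)/def2-SVP; every barrier is taken from the reactant at its lowest located minimum. This step's barrier stands at 41.9 kcal/mol in the gas phase and at 40.3 kcal/mol in a conductor-like polarizable continuum model of toluene, and the shift is -1.6 kcal/mol. Among the steps counted for the class, 151 in all, the shifts centre on a median of -1.1 kcal/mol, with eight of ten inside -1.9 kcal/mol to -0.6 kcal/mol; this step belongs to those counted and lies within that span. Should a further step of the class come up, the barrier in the gas phase less 1.1 kcal/mol serves as the estimate of the one in the conductor-like model of toluene, the margin being 0.8 kcal/mol, the span's greatest distance from the median; no error of a continuum model is in that margin, only the spread of the shift; the margin of this class is larger than half of its median shift (0.8 kcal/mol against 1.1 kcal/mol): in eight of ten counted steps the barrier shifts the same way, by -1.9 kcal/mol at one end and -0.6 kcal/mol at the other. With this step's own numbers the rule reads 41.9 kcal/mol less 1.1 kcal/mol, or 40.8 kcal/mol, beside 40.3 kcal/mol computed in the conductor-like model of toluene, and that leaves 0.5 kcal/mol, inside the margin; the barrier in the gas phase, left as it is, lies 1.6 kcal/mol from the value computed in the conductor-like model of toluene.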